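How much does the barrier of this step depend on the kind of calculation, and what do I allow for on a next step of its class?

Let us begin patiently with the groups drawn on and next to the reacting atoms in `C=[CH:6]C.[H]/N=[C:9](/C)[N:2](C)N>>C=[C:6](C)[N:2](C)N.[H]/N=[CH:9]/C`.

What changes in this step is this: a carbon-hydrogen bond forms, a carbon-nitrogen bond forms, a carbon-hydrogen bond breaks and a carbon-nitrogen bond breaks; the class of this step holds steps that start from two molecules, taken from a public data set and computed anew, that share one pattern of such changes with it.

In the steps of one class the same bonds change and the same ones share an atom; the members have at most 9 non-hydrogen atoms.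

Now take the molecules one at a time. The first is propene, `C=[CH:6]C`, and its reacting carbon C6 is the middle carbon of the alkene: C6 carries H6, a methyl group and a double bond to a methylene end. The partner `[H]/N=[C:9](/C)[N:2](C)N` is open-chain. Its C9 carries a methyl group, N2 and a double bond to an imine nitrogen with one hydrogen on it, while N2 carries a methyl group and an amino group. In this step H6 passes from C6 to C9, and N2 passes from C9 to C6: C6-H6 and N2-C9 break, and C9-H6 and N2-C6 form. At the saddle point, the reacting atoms C6, H6, C9 and N2 form a ring of four atoms. New in `C=[C:6](C)[N:2](C)N` is the N2-C6 bond, with N2 on the alkene carbon where H6 stood. New in `[H]/N=[CH:9]/C` is the C9-H6 bond, with H6 on the imine carbon where N2 stood.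

Both barriers are electronic energies in the gas phase, counted from the separated molecules, on geometries from B3LYP-D3(BJ)/def2-SVP.

Between B3LYP-D3(BJ)/def2-SVP and ωB97M-V/def2-TZVP this step's barrier moves by +5.6 kcal/mol: from 84.3 kcal/mol to 89.9 kcal/mol.

Eight of ten of the 60 steps of its class computed alike show a move between +4.9 kcal/mol and +11.8 kcal/mol, with a median of +6.6 kcal/mol: this step lies inside that span.

The barrier at ωB97M-V/def2-TZVP of a next step computed alike is estimated by its barrier at B3LYP-D3(BJ)/def2-SVP with the class's median added, give or take 5.2 kcal/mol: of the steps counted, eight of ten or more bear that out.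

With nothing added this step's barriers at B3LYP-D3(BJ)/def2-SVP and at ωB97M-V/def2-TZVP lie 5.6 kcal/mol apart; with the median added the sum reads 90.9 kcal/mol and misses by 1.0 kcal/mol: within the allowance.

This step belongs to the 60 steps counted.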